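In `F[C:9](=[CH2:3])[CH:2]=[O:4]` the fluorine sits on C9, which carries the methylene end C3 by a double bond and the aldehyde carbon C2 by a single bond; C2 in turn is doubly bonded to O4. The chain C3, C9, C2, O4 thus has two double bonds with a single bond between them. The other molecule, `C1C[CH:8]=[CH:5]1`, is a ring of four carbons whose one double bond joins C5 and C8; each of these two carbons has a ring methylene group as its neighbour.

Which bonds must change to reach `F[C:9]1=[CH:2][O:4][C@@H:8]2CC[C@@H:5]2[CH2:3]1`? C3-C5 forms and O4-C8 forms. C3-C9 drops to a single bond, C2-O4 drops to a single bond, and C5-C8 drops to a single bond. C9-C2 rises to a double bond. The fluorine stays on C9, now on the double bond of an oxygen-containing ring that shares the C5-C8 edge with the four-membered ring. At the saddle point the reacting atoms form a ring of six atoms, and the approach is endo.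

How high is the saddle point, and above what? A convention is needed before any figure is quoted: barriers are counted from the separated molecules; unless something else is named they are given in electronic energy, in the gas phase, at ωB97M-V/def2-TZVP//B3LYP-D3(BJ)/def2-SVP.

What does the climb come to on those terms, and what do other levels make of the same geometries? In the calculation, with the saddle point and the minima on both sides kept as optimised at B3LYP-D3(BJ)/def2-SVP, the barrier in electronic energy above the separated molecules in the gas phase comes to 14.5 kcal/mol at B3LYP-D3(BJ)/def2-SVP, 13.9 kcal/mol at B3LYP-D3(BJ)/6-31G(d), 17.7 kcal/mol at M06-2X/6-31G(d), 21.0 kcal/mol at M06-2X/def2-TZVP and 21.6 kcal/mol at ωB97M-V/def2-TZVP.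

How do these values stand against the level that supplied the geometry? Keeping the functional and changing the basis comes as the opening comparison: in electronic energy in the gas phase, the change from B3LYP-D3(BJ)/def2-SVP to B3LYP-D3(BJ)/6-31G(d)//B3LYP-D3(BJ)/def2-SVP moves the barrier, counted from the separated molecules, by 0.6 kcal/mol, which counts as about the same. With the other functional, in electronic energy in the gas phase, the change from B3LYP-D3(BJ)/def2-SVP to M06-2X/6-31G(d)//B3LYP-D3(BJ)/def2-SVP raises the barrier, counted from the separated molecules, by 3.2 kcal/mol. For the same functional in the triple-zeta basis, in electronic energy in the gas phase, the change from B3LYP-D3(BJ)/def2-SVP to M06-2X/def2-TZVP//B3LYP-D3(BJ)/def2-SVP raises the barrier, counted from the separated molecules, by 6.5 kcal/mol.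

From where else can the count begin, once the two molecules have come together? The computed answer is a barrier in electronic energy above the complex of the two partners at ωB97M-V/def2-TZVP//B3LYP-D3(BJ)/def2-SVP in the gas phase that comes to 24.4 kcal/mol.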